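`N[c:7]1[n:8]o[c:6](N)[cH:5]1`

Student: What happens when N8 of `N[c:7]1[cH:5][c:6](N)o[n:8]1` reaches across the ring to C6, and how high is the climb?

Tutor: Let me take you through it the way a forecaster did who saw only the drawn structures. The forecaster thought at once of what the five-membered ring would have to give up. It reasoned that the delocalized ring would be destroyed once N8 bonds to the carbon across from it. The forecaster pictured a product of two small fused rings, and it judged that such a frame should lie high above the starting ring. The forecaster concluded that the transition state should look like the product. The forecaster thought the two amino groups would help somewhat, but it held that the cost of undoing the ring and building the small ones would still decide the barrier. For the new bond, the forecaster reasoned that the gap between C6 and N8 should already be closed to a good part at the saddle point. It guessed the length on that reasoning.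

Now read the structures yourself. In `N[c:7]1[n:8]o[c:6](N)[cH:5]1` the ring holds five atoms: C7, N8, the oxygen, C6 and C5. C6 carries the oxygen and an amino group, and C7 carries the other amino group. In `N[C:7]1=[CH:5][C@:6]2(N)O[N:8]12` the bond C6-N8 forms. That closes a ring of three atoms from C6, the oxygen and N8, and a ring of four atoms from C7, C5, C6 and N8. No bond is drawn as broken. The reacting atoms C6 and N8 at the transition state form a ring of three atoms with the bridging oxygen.

What does the calculation give for the geometry? It finds C6-N8 measuring 1.77 Å at the transition state, against C6-N8 measuring 1.48 Å at the product end of the path. The saddle point carries a single imaginary frequency of 518i cm-1, and the path has a single stage.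

To ask how much of the bond is there, we need a convention: by bond order is meant the Wiberg bond order in the IAO basis, by charge the IAO charge, at B3LYP-D3(BJ)/def2-SVP. On that footing the calculation gives C6-N8 with a bond order of 0.46 at the transition state, and C6-N8 has made 49% of its change in bond order. Around the ring it gives C6-C5 with a bond order of 0.99, C7-C5 with a bond order of 1.54 and C7-N8 with a bond order of 1.07. The charges on the two atoms that join are worth a look as well. The calculation puts C6 with a charge of 0.32 e at the reactant end of the path and N8 with a charge of -0.24 e. At the saddle point it puts C6 with a charge of 0.46 e at the transition state and N8 with a charge of -0.34 e.

Now the energies, and again a convention comes with them: unless something else is named, an energy here is an electronic energy at ωB97M-V/def2-TZVP on geometries from B3LYP-D3(BJ)/def2-SVP in the gas phase, and a barrier is counted from the minimum at the reactant end of the path. The calculation gives a barrier of 71.0 kcal/mol in electronic energy above the minimum at the reactant end of the path at ωB97M-V/def2-TZVP//B3LYP-D3(BJ)/def2-SVP in the gas phase. For the whole step it gives a reaction energy of 64.2 kcal/mol in electronic energy between the minima at the two ends of the path at ωB97M-V/def2-TZVP//B3LYP-D3(BJ)/def2-SVP in the gas phase.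

That leaves the three guesses, one at a time. On the new bond: the blind forecast of 1.85 Å for C6-N8 at the transition state came out 0.08 Å too long, which counts as a hit. On the look of the saddle point: the blind forecast that the transition state would be late does not hold: the saddle point is central. On the height of the climb: the blind forecast of 52.0 kcal/mol for the barrier in electronic energy above the minimum at the reactant end of the path at ωB97M-V/def2-TZVP//B3LYP-D3(BJ)/def2-SVP in the gas phase came out 19.0 kcal/mol too low.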